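In `CC[C:6](C)=[C:9]=O.CCC(C)=[C:1]=[O:8]>>CC/C(C)=[C:1]1/[C@:6](C)(CC)[C:9](=O)[O:8]1`, which bonds have to be made and broken between the labelled atoms C1, C6, C9 and O8?

As drawn, from left to right, this step is a [2+2] cycloaddition of two ketenes to a 4-alkylidene beta-lactone (the diketene type).

What are the two molecules? Both are the same compound, ethyl methyl ketene, `CCC(C)=C=O`, and the labels alone tell them apart. In `CC[C:6](C)=[C:9]=O`, the labels mark the carbon-carbon double bond of the ketene. C6 is its alkyl-bearing end, with an ethyl group and a methyl group, and C9 is the central carbon, which carries the unlabelled oxygen. In `CCC(C)=[C:1]=[O:8]`, the labels mark the carbon-oxygen double bond instead. C1 is the central carbon, O8 is its oxygen, and the alkyl-bearing carbon with its ethyl and methyl groups stays unlabelled. None of C1, C6, C9 and O8 carries a hydrogen.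

Which bonds change, then, and how? Two bonds form. C6-C1 forms between the alkyl-bearing carbon of one ketene and the central carbon of the other. C9-O8 forms between the central carbon of the one and the oxygen of the other. As drawn, nothing breaks outright. C6-C9 drops to a single bond, and C1-O8 drops to a single bond.

What is new in the product? The structure `CC/C(C)=[C:1]1\[O:8][C:9](=O)[C@@:6]1(C)CC` holds a four-membered ring of C1, C6, C9 and O8. C6 now bears four carbons and is a stereocentre as drawn. C9 bears the ring oxygen O8 beside its own carbonyl oxygen. C1 bears O8 and a double bond that stands outside the ring, to the carbon with the ethyl and methyl groups.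

Barriers from the separated molecules, in electronic energy, in the gas phase, on geometries optimised at B3LYP-D3(BJ)/def2-SVP. 21.1 kcal/mol at B3LYP-D3(BJ)/def2-SVP, 24.3 kcal/mol at B3LYP-D3(BJ)/def2-TZVP: this step's barrier moves by +3.2 kcal/mol between the two. That move has a median of +2.5 kcal/mol in its class (266 steps computed alike) and runs from +1.2 kcal/mol to +3.4 kcal/mol in eight of ten: this step lies inside that span. For a next step of this class computed alike: add the class's median to the barrier at B3LYP-D3(BJ)/def2-SVP and allow for 1.3 kcal/mol: so near the sum came to the barrier at B3LYP-D3(BJ)/def2-TZVP in eight of ten or more of these steps. This step's own sum, 23.6 kcal/mol, misses its barrier at B3LYP-D3(BJ)/def2-TZVP by 0.7 kcal/mol: within the allowance.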